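Let us start at the reactant end of the path and put both molecules on the board: `C[C:7]#[N+:2][S-:5].C[C:4](C)=[CH:1]c1ncco1>>C[C:7]1=[N:2][S:5][C@H:1](c2ncco2)[C:4]1(C)C`. The step drawn here, read from left to right, is a 1,3-dipolar cycloaddition of a nitrile sulfide to an alkene.

Take the left side slowly. One molecule is a chain of three atoms, C7, N2 and S5, with a methyl group on C7; N2 is drawn with a plus sign and S5 with a minus sign. The other molecule carries two methyl groups on C4 and one hydrogen on C1, has a double bond between these two carbons, and holds on C1 a five-membered ring with one nitrogen and one oxygen in it.

Now the right side. Two bonds form: C7-C4 and S5-C1. So C7, the end of the chain with the methyl group, meets C4, the carbon with two methyl groups, and S5, the other end of the chain, meets C1, the carbon with the ring. C7-N2 is triple on the left and double on the right. C4-C1 is double on the left and single on the right. The product holds a new five-membered ring. Walking round it, we meet C7, N2, S5, C1 and C4. Every methyl group and the ring on C1 stand as drawn on both sides.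

That leaves three things for us to settle as we walk along the path. Where does the transition state lie? How high does it stand? In how many stages do the bonds change?

Two conventions go on the board. For the energies, unless something else is named, an energy here is an electronic energy at B3LYP-D3(BJ)/def2-SVP in the gas phase, and a barrier is counted from the complex of the two partners. For the bonds, by bond order is meant the Wiberg bond order in the IAO basis.

We look at the two gaps that the new bonds have to span, C7 to C4 and S5 to C1, and at what joins them. 1% into the stretch of the path in which the bonds change, the electronic energy at B3LYP-D3(BJ)/def2-SVP in the gas phase stands at 10.7 kcal/mol above the complex of the two partners; C7-C4 is 2.66 Å long (bond order 0.05), S5-C1 is 2.99 Å long (0.05).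

Next we walk on to the top of the climb. Where on the path is it? The transition state comes at 31% of the stretch of the path in which the bonds change, and judged by how far the bond changes have come, the transition state is early. We look at the same two gaps at this saddle point. 31% into the stretch of the path in which the bonds change, the electronic energy at B3LYP-D3(BJ)/def2-SVP in the gas phase stands at 17.5 kcal/mol above the complex of the two partners; C7-C4 is 2.19 Å long (bond order 0.32), S5-C1 is 2.79 Å long (0.23).

How high is the saddle point? The path itself has a barrier in electronic energy above the complex of the two partners at B3LYP-D3(BJ)/def2-SVP in the gas phase that comes to 17.5 kcal/mol. Beside it stands a barrier in electronic energy above the complex of the two partners at ωB97M-V/def2-TZVP//B3LYP-D3(BJ)/def2-SVP in the gas phase that comes to 21.1 kcal/mol.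

Now the question of stages. Along the path the bonds change in one stage. We can also mark on the board the place where each new bond stands midway in its change. C7-C4 is half changed at 39% of the stretch of the path in which the bonds change, and S5-C1 is half changed at 52% of that stretch.

Then we move past the saddle point and look at the two gaps once again. 74% into the stretch of the path in which the bonds change, the electronic energy at B3LYP-D3(BJ)/def2-SVP in the gas phase stands at 3.7 kcal/mol below the complex of the two partners; C7-C4 is 1.60 Å long (bond order 0.90), S5-C1 is 2.42 Å long (0.66). The point at 74% of that stretch is not the path's end: its energy stands 21.7 kcal/mol above the minimum at the product end of the path. The step has a reaction energy in electronic energy between the minima at the two ends of the path at B3LYP-D3(BJ)/def2-SVP in the gas phase that comes to -25.4 kcal/mol. B3LYP-D3(BJ)/def2-SVP puts this step's reaction energy too high: on the same geometries ωB97M-V/def2-TZVP gives -36.7 kcal/mol.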